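Look first at what sits on the reacting atoms in the step as drawn: `CC(=O)Oc1cccc([C:7]#[N+:5][S-:4])c1.Br[C:2]#[CH:6]>>CC(=O)Oc1cccc(-[c:7]2[n:5][s:4][cH:6][c:2]2Br)c1`. As drawn, from left to right, this step is a 1,3-dipolar cycloaddition of a nitrile sulfide to an alkyne. The nitrile sulfide is `CC(=O)Oc1cccc([C:7]#[N+:5][S-:4])c1`. Its C7 carries a benzene ring, and an acetoxy group stands on that ring, meta to C7, with one ring carbon between the two substituted positions. C7 is triple-bonded to N5, which has a formal plus charge, and N5 is bonded to S4, which has a formal minus charge and no other partner. At one reacting end of this molecule there is an aryl group; at the other end there is a bare sulfur. The alkyne is `[CH:6]#[C:2]Br`, bromoacetylene. Its two carbons differ: C2 carries the bromine and C6 carries a hydrogen, and neither of them carries a carbon group. The product is `CC(=O)Oc1cccc(-[c:7]2[n:5][s:4][cH:6][c:2]2Br)c1`, an isothiazole, a neutral molecule with a five-membered ring of three carbons, one nitrogen and one sulfur. Two bonds are new on the product side. C7-C2 forms, joining the aryl-bearing carbon to the bromine-bearing carbon. S4-C6 forms, joining the sulfur to the hydrogen-bearing carbon. No bond breaks outright as drawn. C7-N5 and C2-C6 are triple bonds on the left and ring bonds on the right, and the formal charges on N5 and S4 are gone from the product. Both levels are run on one set of geometries, from B3LYP-D3(BJ)/def2-SVP; reaction energies are differences between the separate, relaxed molecules of the two sides; all energies are electronic energies in the gas phase. This step's reaction energy reads -83.9 kcal/mol at M06-2X/def2-TZVP and -91.4 kcal/mol at ωB97M-V/def2-TZVP: a shift of -7.5 kcal/mol. Within the class, over 396 counted steps, the median shift is -6.8 kcal/mol, with eight of ten between -7.8 kcal/mol and -5.9 kcal/mol; this step, one of those counted, lies inside that span. Given a further step of the class, its reaction energy at M06-2X/def2-TZVP less 6.8 kcal/mol stands for the one at ωB97M-V/def2-TZVP, allowing 1.0 kcal/mol, that span's farthest reach from its median; it is the shift's spread that the margin measures: how near either level comes to the true value is another matter. For this step the rule yields -83.9 kcal/mol less 6.8 kcal/mol, that is -90.7 kcal/mol; at ωB97M-V/def2-TZVP the calculation gives -91.4 kcal/mol, a gap of 0.7 kcal/mol, inside the margin.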